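On first seeing the structures, the forecaster thought of the trifluoromethyl group and the methyl group at the two ends of one molecule. The reaction as drawn is `C[N-:4][N+:7]#[C:3]C(F)(F)F.CCC/[CH:2]=[CH:9]/C>>CCC[C@@H:2]1[N:4](C)[N:7]=[C:3](C(F)(F)F)[C@H:9]1C`. As drawn, from left to right, this step is a 1,3-dipolar cycloaddition of a nitrile imine to an alkene. Partner A is `C[N-:4][N+:7]#[C:3]C(F)(F)F`, which bears C3, N4 and N7, and partner B is `C/[CH:9]=[CH:2]/CCC`, which bears C2 and C9.

In partner A, N7 stands between N4 and C3, with the trifluoromethyl group on C3 and the methyl group on N4. In partner B, C2 bears a propyl chain and C9 bears a methyl group. The bonds that form are C3-C9 and N4-C2, C3-N7 drops from a triple to a double bond, and C9-C2 drops to a single bond. The product drawn has a ring of five atoms: C2, N4, N7, C3 and C9.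

The forecaster reasoned that partner A would have to bend on its way to the ring, and it judged this bending to be the main cost of the barrier. The forecaster thought that partner B should be less reactive than a terminal alkene, since both of its carbons carry substituents. It expected a barrier somewhat above that of a terminal alkene. The forecaster expected C3-C9 to be the shorter of the two new contacts, because the carbon end of the dipole should have the larger orbital coefficient and the better overlap. The forecaster concluded that the exothermic ring formation should place the transition state early, with both bonds still long compared with their final values.

The saddle point located by the calculation has a single imaginary frequency of 269i cm-1, and the path has a single stage. Among the frontier orbitals of the separated partners stand the HOMO of partner B at -6.6 eV at B3LYP-D3(BJ)/def2-SVP and the LUMO of partner A at -1.4 eV at B3LYP-D3(BJ)/def2-SVP. Across the pair, the gap from the HOMO of partner B to the LUMO of partner A at B3LYP-D3(BJ)/def2-SVP, 5.1 eV, is smaller than the gap from the HOMO of partner A to the LUMO of partner B at B3LYP-D3(BJ)/def2-SVP, 7.6 eV.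

The question of height now comes into view. For the energies, unless something else is named, an energy here is an electronic energy at ωB97M-V/def2-TZVP on geometries from B3LYP-D3(BJ)/def2-SVP in the gas phase and a barrier is counted from the complex of the two partners. Reshaping the two partners carries a price: the electronic distortion energy of partner A at B3LYP-D3(BJ)/def2-SVP in the gas phase, 11.8 kcal/mol, is larger than that of partner B, 4.2 kcal/mol. The 11.8 kcal/mol of electronic energy to distort partner A, the 4.2 kcal/mol of electronic energy to distort partner B and the electronic interaction energy of -14.0 kcal/mol between them add up to the barrier of 2.0 kcal/mol in electronic energy above the separated molecules at B3LYP-D3(BJ)/def2-SVP in the gas phase. The climb that the step has to make comes out as a barrier of 11.5 kcal/mol at ωB97M-V/def2-TZVP//B3LYP-D3(BJ)/def2-SVP in the gas phase, in electronic energy, above the complex of the two partners. The blind forecast of 16.0 kcal/mol for the barrier in electronic energy above the complex of the two partners at ωB97M-V/def2-TZVP//B3LYP-D3(BJ)/def2-SVP in the gas phase proved 4.5 kcal/mol too high. Across the whole step the calculation has a -69.5 kcal/mol reaction energy at ωB97M-V/def2-TZVP//B3LYP-D3(BJ)/def2-SVP in the gas phase, in electronic energy, between the minima at the two ends of the path.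

The geometry of the saddle point comes next, starting with the carbon-carbon contact, where the optimised structure has a C3-C9 distance of 2.25 Å at the transition state. The forecast of 2.20 Å for C3-C9 proved 0.05 Å too short, which counts as a hit. The carbon-nitrogen contact shows an N4-C2 distance of 2.61 Å. The forecast of 2.42 Å for N4-C2 proved 0.19 Å too short. For comparison, the ring has a C3-C9 distance of 1.52 Å at the product end of the path and an N4-C2 distance of 1.48 Å.

How far has the system come at the saddle point? By bond order is meant the Wiberg bond order in the IAO basis, by charge the IAO charge, at B3LYP-D3(BJ)/def2-SVP. The two new contacts carry a bond order of 0.25 for C3-C9 at the transition state and a bond order of 0.15 for N4-C2. Among the bonds already present, the same structure has a bond order of 1.93 for C3-N7, a bond order of 1.66 for C9-C2 and a bond order of 1.55 for N4-N7. Of the stretching of the two forming bonds in the imaginary mode, C3-C9 makes up 81%. Along the path N4-C2 lags behind C3-C9. C3-C9 has made 26% of its change in bond order at the transition state, and N4-C2 has made 16% of its change in bond order. On average the two forming bonds stand at 21% of their change in bond order. The blind forecast that the transition state would be early holds: the transition state is early.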